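`C=[C:3](C)[NH2:1].C[C:5](N)=[CH2:4]`

Start with the ring in which the bonds change: four reacting atoms, N1, C3, C5 and C4, at the saddle point of this reaction, `C=[C:3](C)[NH2:1].C[C:5](N)=[CH2:4]>>C=[C:3](C)[C:5](C)(N)[CH2:4][NH2:1]`. This step is classed by the bonds that change in it: a carbon-carbon bond forms, a carbon-nitrogen bond forms, a carbon-nitrogen bond breaks and a carbon-carbon double bond becomes a single bond; the other members are steps that start from two molecules, taken from a public data set and computed anew, that share this pattern. The sorting looks at the changing bonds and at which of them share an atom, at nothing beyond in the molecules; the members hold up to 10 non-hydrogen atoms.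

What are the two molecules? You have one compound twice, a propene with an amino group on its middle carbon, and the labels tell the two copies apart: `C=[C:3](C)[NH2:1]` and `C[C:5](N)=[CH2:4]`. Which atoms do you watch in the one copy? C3 carries N1, a nitrogen with two hydrogens, along with a methyl group and a double bond to a methylene end. And in the other copy? C5 carries a methyl group and an amino group of its own, and its double bond is to the methylene carbon C4. Now read the changes. C3-N1 breaks and C4-N1 forms. C5-C3 forms in the same step, and C5-C4 drops to a single bond. What is new in the product, `C=[C:3](C)[C:5](C)(N)[CH2:4][NH2:1]`? C5 now bears C3 and C4 beside its methyl and amino groups, C4 is a methylene carbon bearing N1, and C3 bears C5 where it bore N1.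

B3LYP-D3(BJ)/def2-SVP, gas phase, for energies, geometries and harmonic frequencies alike; in this class two molecules meet at the saddle point, and both barriers count from the separated molecules. A barrier with zero-point energy is the electronic barrier plus the change in the energy that vibrations retain at absolute zero. This step's barrier: 63.0 kcal/mol in electronic energy, 63.7 kcal/mol with zero-point energy; the correction is +0.7 kcal/mol. In the 210 steps counted for this class the median correction is +1.1 kcal/mol, four in five from +0.3 kcal/mol to +1.9 kcal/mol; this step's correction lies inside that range. An estimate for a further step of the class: its electronic barrier and 1.1 kcal/mol on top, give or take 0.8 kcal/mol; at least four counted steps in five bear that out. Here: 63.0 kcal/mol plus 1.1 kcal/mol makes 64.1 kcal/mol, against 63.7 kcal/mol computed: 0.4 kcal/mol apart, inside the margin.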